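In the step below, how far have the reacting bonds travelled by the time the saddle point is reached? The step is `C[BH-:3](C)[N+:7](C1CC1)=[CH2:6]>>C[B:3](C)[N:7](C1CC1)[CH3:6]`. The step drawn here, read from left to right, is a hydride shift from boron to carbon in the Lewis adduct of a borane and an imine. The step starts from the Lewis adduct of the borane and the imine, and the B-N bond stays; the saddle point and the path are computed here for that adduct alone, in the gas phase.

The drawing fixes the terms of that question. On the left, B3 bears two methyl groups and H3 and is bonded to N7, with a formal negative charge on boron and a formal positive charge on nitrogen. N7 also bears a cyclopropyl group and is double-bonded to the methylene end C6. On the right, C6 has become a methyl group on N7 and B3 holds no hydrogen. So H3-C6 forms, B3-H3 breaks, and C6-N7 drops to a single bond. B3-N7 is drawn as a single bond on both sides.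

Several things remain open. How long are the two reacting bonds at the saddle point, and how far has each changed? What charge does H3 carry there? How high is the barrier, and where does the step end?

The optimised saddle point has 1.90 Å for H3-C6 and 1.27 Å for B3-H3 at the transition state. The ends of the path carry a B3-H3 distance of 1.23 Å at the reactant end of the path and an H3-C6 distance of 1.10 Å at the product end of the path. By bond order is meant the Wiberg bond order in the IAO basis, by charge the IAO charge, at B3LYP-D3(BJ)/def2-SVP. In these terms, H3-C6 stands at 12% of its change in bond order at the transition state, and B3-H3 stands at 21% of its change in bond order. On average the two forming and breaking bonds stand at 16% of their change in bond order. This is an early transition state. The path has a single stage, with a synchronicity of 0.72 at the transition state. The two bonds to nitrogen appear at this point with a bond order of 1.51 for C6-N7 at the transition state and a bond order of 0.56 for B3-N7.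

As for the charge on the moving hydrogen, the calculation places H3 with a charge of -0.07 e at the reactant end of the path and H3 with a charge of -0.01 e at the transition state. The same comparison at the receiving carbon shows C6 with a charge of -0.08 e at the reactant end of the path and C6 with a charge of -0.01 e at the transition state.

The energies come last. What follows is free energy (harmonic, 1 M) at PBE0-D3(BJ)/def2-TZVP on geometries from B3LYP-D3(BJ)/def2-SVP in the gas phase, with each barrier counted from the reactant at its lowest located minimum, wherever nothing else is named. The climb to the saddle point comes out as a barrier that comes to 25.1 kcal/mol in free energy (harmonic, 1 M) above the reactant at its lowest located minimum at PBE0-D3(BJ)/def2-TZVP//B3LYP-D3(BJ)/def2-SVP in the gas phase. The step closes with a -35.3 kcal/mol reaction energy in free energy (harmonic, 1 M) between the reactant and the product, each at its lowest located minimum at PBE0-D3(BJ)/def2-TZVP//B3LYP-D3(BJ)/def2-SVP in the gas phase.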